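The 4-cyanophenyl member: `C[Si:2](C)(C)[N:8](c1ccc(C#N)cc1)[CH:7]=[O:1]>>C[Si:2](C)(C)[O:1]/[CH:7]=[N:8]/c1ccc(C#N)cc1`. The 4-chlorophenyl member: `C[Si:2](C)(C)[N:8](c1ccc(Cl)cc1)[CH:7]=[O:1]>>C[Si:2](C)(C)[O:1]/[CH:7]=[N:8]/c1ccc(Cl)cc1`. The two reactions shown share their class: either one, taken from left to right as drawn, is a 1,3-shift of a silyl group from nitrogen to oxygen.

The single change between the two structures is the aryl group on N8: a 4-cyanophenyl ring in the 4-cyanophenyl member, a 4-chlorophenyl ring in the 4-chlorophenyl member. The left-hand side of either reaction is one molecule in which N8 carries three groups: the trimethylsilyl group through Si2, the aryl ring, and a formyl group whose carbon C7 is double-bonded to O1. The right-hand side is again one molecule, with the trimethylsilyl group on O1 and a double bond between C7 and N8. Si2-O1 is the new bond of the right-hand side, and Si2-N8 is lost. C7-O1 drops to a single bond, and N8-C7 rises to a double bond. The changed group stands on N8 on both sides, and N8 is an atom whose bonds change. Within that group, the cyano group or the chlorine atom stands on the ring carbon para to the ring carbon bonded to N8, with two ring carbons between the two on either path round the ring.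

Neither the kind of energy nor the medium changes: each number is an electronic reaction energy in the gas phase; right-hand side less left-hand side, taken between the reactant and the product, each at its lowest located minimum: that is either member's reaction energy; at neither level is a structure relaxed again: reactants and products stand as optimised at B3LYP-D3(BJ)/def2-SVP; lower means further towards the negative; at 1.0 kcal/mol or less apart, two reaction energies are too close to call. The 4-cyanophenyl member's reaction energy at B3LYP/def2-SVP amounts to -2.8 kcal/mol, the 4-chlorophenyl member's to -1.6 kcal/mol; the difference comes to 1.2 kcal/mol, and the lower value belongs to the 4-cyanophenyl member. The 4-cyanophenyl member has a reaction energy of 0.9 kcal/mol at B3LYP-D3(BJ)/def2-SVP, the 4-chlorophenyl member one of 2.1 kcal/mol; the two differ by 1.2 kcal/mol, with the 4-cyanophenyl member the lower. The 4-chlorophenyl member's reaction energy less the 4-cyanophenyl member's equals the energy of an exchange on paper, in which the 4-chlorophenyl member's reaction runs forwards and the 4-cyanophenyl member's backwards. Between B3LYP/def2-SVP and B3LYP-D3(BJ)/def2-SVP the shifts in reaction energy are +3.7 kcal/mol for the 4-cyanophenyl member, +3.7 kcal/mol for the 4-chlorophenyl member: the difference stays at +1.2 kcal/mol, the same to the tenth. Within the class (244 counted pairs from 171 reactions), the median sizes are 1.9 kcal/mol for the shift of a reaction energy and 0.2 kcal/mol for the change of a difference; in eight pairs out of ten the change stays at 0.5 kcal/mol or less; a lower member is named at B3LYP/def2-SVP in 115 pairs; at B3LYP-D3(BJ)/def2-SVP that member stays lower in 104, gives way in none, and the call is too close in 11; this pair is one of the pairs counted for the class. If a pair is a new one of this class, take the difference as it stands at B3LYP/def2-SVP and use that value at B3LYP-D3(BJ)/def2-SVP: eight pairs out of ten stay within 0.5 kcal/mol; in 104 of the 115 ranked pairs the lower member stays the same; for a single reaction energy the median shift is 1.9 kcal/mol: at least twice a difference's 0.2 kcal/mol; the accuracy of either level is not what these counts test. In this pair the difference is the same to the tenth at both settings, within the rule's 0.5 kcal/mol; and the 4-cyanophenyl member keeps the lower reaction energy from B3LYP/def2-SVP to B3LYP-D3(BJ)/def2-SVP.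

How often such an estimate holds was counted on some computed cases of the class; for further cases it may hold less often.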